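The bonds to make and the bonds to weaken can all be read off the labelled scheme: `c1ccc([C:9]#[N+:8][S-:1])cc1.C[C:2]#[C:4]C>>C[c:2]1[c:9](-c2ccccc2)[n:8][s:1][c:4]1C`. Two bonds form, C9-C2 and S1-C4, and no bond breaks outright. Two others change their order: C9-N8 and C2-C4 are each drawn as triple bonds on the left and stand as ring bonds on the right.

Take the left-hand partner, `[S-:1][N+:8]#[C:9]c1ccccc1`. A phenyl group stands on C9, C9 is triple-bonded to N8, and N8 carries S1. As drawn, N8 bears a formal plus charge and S1 a formal minus charge. The chain S1, N8, C9 therefore has two open ends, sulfur at one and carbon at the other.

The other partner, `C[C:2]#[C:4]C`, is an alkyne with one methyl group on each of C2 and C4. Both alkyne carbons carry the same group, so swapping them gives the same product, and a chemist has no isomer problem to sort out here.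

Now trace the new connections: S1 to C4, C4 to C2, C2 to C9, C9 to N8, and N8 back to S1. The product `C[c:4]1[s:1][n:8][c:9](-c2ccccc2)[c:2]1C` is an isothiazole, drawn as a five-membered ring holding three carbons, one nitrogen and one sulfur. The phenyl group stays on C9, and a methyl group stays on each of C2 and C4. The formal charges of the left-hand partner are gone in the product as drawn. Every atom of both partners ends up in that one molecule, with no by-product to remove.

How high is the barrier for this step?

No structure was relaxed in a solvent: each number there rests on single points at the gas-phase geometries and is set against the gas phase; energies are electronic, at B3LYP-D3(BJ)/def2-SVP, the barrier counted from the complex of the two partners; 0.5 kcal/mol or less counts as about the same. For this step the calculation finds a barrier of 18.8 kcal/mol in the gas phase. The conductor-like model raises the barrier by 1.1 kcal/mol in acetonitrile and raises it by 0.5 kcal/mol in toluene: the second counts as about the same as in the gas phase. SMD raises the barrier by 1.6 kcal/mol in acetonitrile and raises it by 1.1 kcal/mol in toluene. For toluene SMD leaves the barrier 0.6 kcal/mol above the conductor-like model's, the larger of the two gaps between the models. The charges are IAO charges. The labelled atoms are S1, N8 and C9 of the left-hand partner and C2 and C4 of the alkyne, and the bonds that change at them are C9-C2 and S1-C4, which form, and C9-N8 and C2-C4, drawn as triple bonds on the left and ring bonds on the right. The labelled atoms bear about as much charge, whatever its sign, at the transition state as at the reactant end of the path. Take 100 steps computed alike whose labelled atoms bear about as much charge, signs aside, at the transition state: acetonitrile in the conductor-like model lowers the barrier in 51 of them, leaves it about the same in 33 and raises it in 16; this step is among the 16 with the higher barrier; in SMD acetonitrile raises this step's barrier.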